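`CS[C:7]([O:5][C:1](C)(C)[CH:8]=[CH2:9])=[S:3]`

The ring of atoms in which the bonds change holds six members at the saddle point, in a boat, and runs through S3, C7, O5, C1, C8 and C9 in the step as drawn: `CS[C:7]([O:5][C:1](C)(C)[CH:8]=[CH2:9])=[S:3]>>CS[C:7](=[O:5])[S:3][CH2:9][CH:8]=[C:1](C)C`. The step drawn here, read from left to right, is a concerted [3,3] rearrangement of an O-allylic thiono compound to the S-allylic thiolo compound.

Take the left-hand structure atom by atom. C7 is a thiocarbonyl carbon: it carries S3 by a double bond, O5 by a single bond, and a methylthio group. O5 links C7 to C1. C1 is a tertiary carbon with no hydrogen on it, and it bears two methyl groups next to O5, together with the vinyl group made up of C8 and C9. C8 carries one hydrogen, and C9 is a terminal methylene end with two hydrogens.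

The right-hand structure is an isomer of the left-hand one, with the same atoms joined differently. C7 now carries O5 by a double bond, S3 by a single bond, and still the methylthio group, so it has three neighbours on both sides of the arrow. S3 links C7 to C9. The chain on S3 runs from the methylene carbon C9 to C8, and on to C1, which keeps its two methyl groups.

One bond forms in this step, S3-C9, and one breaks, O5-C1. The remaining changes run around the ring as drawn: C7-O5 rises to a double bond, S3-C7 drops to a single bond, C8-C9 drops to a single bond, and C1-C8 rises to a double bond. C1 starts with four single bonds, to O5, to C8 and to the two methyl carbons, and ends as an alkene carbon with C8 as its partner. C9 starts as an alkene carbon and ends as a methylene carbon between C8 and S3. The methyl groups on C1 and the methylthio group on C7 are drawn alike on both sides, and their bonds to the ring atoms neither form nor break.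

A bond's progress is the share made of its change in Wiberg bond order from end to end of the path; the energies, electronic, in the gas phase, at B3LYP-D3(BJ)/def2-SVP, count from the minimum at the reactant end of the path. 17.1 kcal/mol is the barrier, -13.9 kcal/mol the reaction energy. At the saddle point S3-C9 measures 2.72 Å (bond order 0.23) and O5-C1 measures 2.01 Å (bond order 0.32). There the two forming and breaking bonds have come 43% of their way on the mean; in its class, 205 steps computed alike, the median is 42% and eight of ten lie between 40% and 44%: this step lies at the upper edge of that span, within a point of its end. These steps split at their median reaction energy, -11.7 kcal/mol: the more downhill half has its saddle points at a median of 41%, the other half at 43%: 2 points apart, the more downhill half the less far along, but step by step the tie is weak (a correlation of +0.47 between reaction energy and progress; under +0.50): in this class the two halves do not part clearly; this step is of the more downhill half. Three classes computed alike, in the order of their median reaction energies, each with that median and with the median of how far the bonds have come at its saddle points: a 1,3-dipolar cycloaddition of a nitrile ylide to an alkyne, 207 steps: -86.8 kcal/mol, 19%; this step's class, 205 steps: -11.7 kcal/mol, 42%; a cheletropic loss of carbon monoxide from a cyclic ketone to a diene, 389 steps: +28.9 kcal/mol, 58%. Of every 100 steps of this step's class 0 have the bond in S3-C9's place further along at the saddle point, 77 the one in O5-C1's place, and in 23 the two are level or no call can be made; in this step O5-C1 is the further along. Within 2 points of the median of this step's class: there lie eight of ten or more of its steps, and so much a next step of the class has to allow for.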